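The reaction `c1coc([C:4]2=[CH:7][CH2:6]O[CH2:1]2)c1>>c1coc(-[c:4]2[cH:7][cH:6]o[cH:1]2)c1.[H][H]` starts from a five-membered ring with one oxygen atom, a dihydrofuran, in which a furan ring sits on C4. C4 is joined by a double bond to C7, which carries one hydrogen. The other two ring carbons, C1 and C6, are methylene groups, and each is bonded to the ring oxygen; C1 is the neighbour of C4, and C6 the neighbour of C7. One hydrogen on each of these methylene carbons is named here after its carbon: H1 on C1 and H6 on C6. The oxygen thus stands between the two carbons that give up hydrogen. The furan substituent stands on the carbon next to C1 and has no direct bond to C6. On the product side the same five ring atoms form a new furan ring, the substituent stays on C4, and a molecule of dihydrogen stands apart. Read from the drawings, two bonds break, H1-C1 and C6-H6, and one new bond forms, H1-H6. Inside the ring, C1-C4 rises to a double bond, C7-C6 rises to a double bond, and C4-C7 drops to a single bond. The ring ends with two double bonds in place of one, and the oxygen keeps both of its carbon neighbours. The step has one reactant and two products. The quantity to ask for is the barrier to this loss of dihydrogen.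

Energies are electronic, at B3LYP-D3(BJ)/def2-SVP; the barrier is counted from the minimum at the reactant end of the path; each number in a solvent rests on single points at the gas-phase geometries and is set against the gas phase; 0.5 kcal/mol or less counts as about the same. For this loss of dihydrogen the calculation gives a barrier of 51.3 kcal/mol in the gas phase. The conductor-like model raises the barrier by 0.1 kcal/mol in acetonitrile and raises it by 0.1 kcal/mol in toluene: both count as about the same as in the gas phase. SMD raises the barrier by 0.3 kcal/mol in acetonitrile and raises it by 0.3 kcal/mol in toluene: both count as about the same as in the gas phase. For each solvent the two continuum models, the conductor-like one and SMD, give barriers within 0.5 kcal/mol of each other. The charges are IAO charges. The named atoms are the methylene carbons C1 and C6, their hydrogens H1 and H6, and the double-bond carbons C4 and C7: H1-H6 forms, H1-C1 and C6-H6 break, C1-C4 and C7-C6 rise to double bonds, and C4-C7 drops to a single bond. At the transition state the named atoms bear 0.24 e less charge, signs aside, than at the reactant end of the path. In every 100 steps computed alike whose named atoms bear over 0.10 e less charge, signs aside, at the transition state, acetonitrile in the conductor-like model lowers the barrier in 31, raises it in 33 and leaves it about the same in 36: this step belongs to the 36 with about the same barrier; in SMD acetonitrile leaves this step's barrier about the same.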